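`C[C:7](C)=[C:4]=O.C[Si](C)(C)[C:5]#[CH:1]>>C[Si](C)(C)[C:5]1=[CH:1][C:4](=O)[C:7]1(C)C`

`C[C:7](C)=[C:4]=O.COC[C:5]#[CH:1]>>COC[C:5]1=[CH:1][C:4](=O)[C:7]1(C)C`

One class holds both reactions shown: taken from left to right as drawn, either one is a [2+2] cycloaddition of a ketene with an alkyne to a cyclobutenone.

The single change between the two reactions lies on C5: the trimethylsilyl member carries a trimethylsilyl group there, and the methoxymethyl member carries a methoxymethyl group. The left-hand side of each reaction holds two separate molecules. One is the same ketene in both, with C7 bearing two methyl groups and double-bonded to C4, which is also double-bonded to oxygen. The other is a terminal alkyne, with C5 triple-bonded to C1 and a hydrogen on C1. The right-hand side of each reaction holds one molecule, a cyclobutenone with a four-membered ring. In both reactions, the right-hand side has two bonds that the left-hand side lacks: C7-C5 and C4-C1. C7-C4 drops to a single bond, and C1-C5, triple on the left-hand side, is a double bond on the right-hand side. The changed group stands directly on C5, an atom whose bonds change, on each side of the reaction. In the trimethylsilyl member, silicon is the atom attached to C5. In the methoxymethyl member, a methylene carbon is attached to C5, and the ether oxygen stands one atom beyond it.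

A difference of 1.0 kcal/mol or less is too close to call; above that, the lower reaction energy is the more negative or less positive one; the structures of reactants and products were optimised once, at B3LYP-D3(BJ)/def2-SVP, and both levels use them; the reaction energies compared are electronic ones, for the gas phase; a reaction energy is, for both members, the difference between the separate, relaxed molecules of the two sides, left-hand side subtracted from right-hand side.

Taken at B3LYP-D3(BJ)/def2-SVP, the reaction energy is -39.9 kcal/mol in the trimethylsilyl member's case and -47.9 kcal/mol in the methoxymethyl member's; the methoxymethyl member's reaction energy is the lower of the two, by 8.0 kcal/mol.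

At ωB97M-V/def2-TZVP the reaction energy of the trimethylsilyl member is -36.6 kcal/mol and that of the methoxymethyl member -45.4 kcal/mol: a difference of 8.8 kcal/mol, and the methoxymethyl member lies lower.

The difference, the methoxymethyl member's reaction energy less the trimethylsilyl member's, is itself a reaction energy: that of a formal exchange, the methoxymethyl member's reaction run forwards and the trimethylsilyl member's run backwards.

Between B3LYP-D3(BJ)/def2-SVP and ωB97M-V/def2-TZVP the shifts in reaction energy are +3.3 kcal/mol for the trimethylsilyl member, +2.5 kcal/mol for the methoxymethyl member; the difference was -8.0 kcal/mol and becomes -8.8 kcal/mol: a change of 0.8 kcal/mol.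

The count for this class covers 83 pairs built from 74 reactions: one reaction energy shifts by 1.9 kcal/mol and a pair's difference by 0.9 kcal/mol (median sizes); in eight pairs out of ten the difference changes by 1.9 kcal/mol at most; a lower member is named at B3LYP-D3(BJ)/def2-SVP in 77 pairs; at ωB97M-V/def2-TZVP that member stays lower in 69, gives way in none, and the call is too close in 8; the pairs counted for the class include this pair.

If a pair is a new one of this class, the difference at ωB97M-V/def2-TZVP can be put equal to the one at B3LYP-D3(BJ)/def2-SVP, a rule that is off by 1.9 kcal/mol or less eight times out of ten; in 69 of the 77 ranked pairs the lower member stays the same; for a single reaction energy the median shift is 1.9 kcal/mol: at least twice a difference's 0.9 kcal/mol; the counts compare one setting with the other and give no verdict on either level.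

This pair's own difference changes by 0.8 kcal/mol between the two settings, within the rule's 1.9 kcal/mol; at B3LYP-D3(BJ)/def2-SVP as at ωB97M-V/def2-TZVP, the lower reaction energy belongs to the methoxymethyl member.

How often such an estimate holds was counted on some computed cases of the class; for further cases it may hold less often.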